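Bonds to change in `C[C@@:5]1(O)[O:4][CH2:7][CH2:1]1>>C[C:5](O)=[O:4].[CH2:7]=[CH2:1]`: C5-C1 and C7-O4 break, while C7-C1 and C5-O4 rise to double bonds. The class of this step gathers steps that start from one molecule, drawn from two public data sets and recomputed alike, in each of which, as here, a carbon-carbon bond breaks, a carbon-oxygen bond breaks, a carbon-carbon single bond becomes a double bond and a carbon-oxygen single bond becomes a double bond. The sorting looks at the changing bonds and at which of them share an atom, at nothing beyond in the molecule; the members hold up to 9 non-hydrogen atoms.

The starting molecule is an oxetane, a saturated ring of four atoms in which O4 is joined to C5 and C7, and C1 links C7 to C5. Every ring bond is drawn single, and the molecule carries no formal charge. C5 bears a methyl group and a hydroxyl group besides its two ring bonds, and these four different neighbours make it a stereocentre as drawn. C7 and C1 are plain methylene carbons, each with two hydrogens, and O4 has no substituent outside the ring. No second reactant or reagent is drawn. At the saddle point the reacting atoms form a ring of four atoms. Two molecules come out of the step: acetic acid, in which C5 now has three neighbours and bears O4 as its carbonyl oxygen, and ethylene, whose methylene ends C7 and C1 share the new double bond.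

Geometries from B3LYP-D3(BJ)/def2-SVP; on them electronic energies in the gas phase, barriers from the minimum at the reactant end of the path. 51.7 kcal/mol at B3LYP-D3(BJ)/def2-SVP, 54.6 kcal/mol at ωB97M-V/def2-TZVP: this step's barrier moves by +2.9 kcal/mol between the two. The 99 steps of its class computed alike show +3.8 kcal/mol in the median for that change, eight of ten between +1.7 kcal/mol and +5.4 kcal/mol: this step lies inside that span. What to allow for on a next step of this class computed alike: 2.1 kcal/mol around the barrier at B3LYP-D3(BJ)/def2-SVP with the class's median added, as in eight of ten or more of these steps. With nothing added this step's barriers at B3LYP-D3(BJ)/def2-SVP and at ωB97M-V/def2-TZVP lie 2.9 kcal/mol apart; the class's median added gives a sum of 55.5 kcal/mol, 0.9 kcal/mol away: within the allowance. This step is itself among the 99 steps counted.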